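Student: How high is the barrier of this rearrangement, and how far does the answer differ with the level at which it is evaluated?

Tutor: Begin with the ring of atoms in which the bonds change. Follow the chain in `Fc1ccccc1[C@@H:5]([CH:4]=[CH2:9])[O:3][C:6]#[N:7]`: C5 carries O3, O3 is bonded to C6, and C6 is joined to N7 by a triple bond. On its other side C5 is bonded to C4, which is joined to the methylene end C9 by a double bond. In the product `Fc1ccccc1/[CH:5]=[CH:4]\[CH2:9][N:7]=[C:6]=[O:3]` the nitrogen end has found the far carbon. N7-C9 forms, and O3-C5 breaks. Along the way C6-O3 rises to a double bond and C5-C4 rises to a double bond. N7-C6 is drawn double in the product, and C4-C9 drops to a single bond. At the saddle point the reacting atoms O3, C6, N7, C9, C4 and C5 form a ring of six atoms. The fluorophenyl group on C5 keeps all its bonds.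

What does it cost to reach that ring? A convention comes ahead of any value: barriers are counted from the reactant at its lowest located minimum; unless something else is named they are given in electronic energy, in the gas phase, at B3LYP-D3(BJ)/def2-SVP. The geometries of the saddle point and of the minima on both sides were optimised at B3LYP-D3(BJ)/def2-SVP, and there the calculation finds a barrier in electronic energy above the reactant at its lowest located minimum at B3LYP-D3(BJ)/def2-SVP in the gas phase that comes to 13.4 kcal/mol. The step as a whole has a reaction energy of -33.1 kcal/mol in electronic energy between the separate, relaxed molecules of the two sides at B3LYP-D3(BJ)/def2-SVP in the gas phase.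

What do the other levels say as single points on these same geometries? Take them by name, one after another. The next level in line yields a barrier in electronic energy above the reactant at its lowest located minimum at M06-2X/6-311+G(d,p)//B3LYP-D3(BJ)/def2-SVP in the gas phase that comes to 21.3 kcal/mol. As for the shift, set against B3LYP-D3(BJ)/def2-SVP, M06-2X/6-311+G(d,p)//B3LYP-D3(BJ)/def2-SVP raises the barrier, counted from the reactant at its lowest located minimum, by 7.9 kcal/mol, both in electronic energy in the gas phase. Its value for the whole step is a reaction energy of -27.2 kcal/mol in electronic energy between the separate, relaxed molecules of the two sides at M06-2X/6-311+G(d,p)//B3LYP-D3(BJ)/def2-SVP in the gas phase.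

With the same basis set the next single point has a barrier in electronic energy above the reactant at its lowest located minimum at ωB97X-D/6-311+G(d,p)//B3LYP-D3(BJ)/def2-SVP in the gas phase that comes to 18.0 kcal/mol. Here set against B3LYP-D3(BJ)/def2-SVP, ωB97X-D/6-311+G(d,p)//B3LYP-D3(BJ)/def2-SVP raises the barrier, counted from the reactant at its lowest located minimum, by 4.6 kcal/mol, both in electronic energy in the gas phase. Beside it stands a reaction energy of -31.5 kcal/mol in electronic energy between the separate, relaxed molecules of the two sides at ωB97X-D/6-311+G(d,p)//B3LYP-D3(BJ)/def2-SVP in the gas phase.

The remaining level returns a barrier in electronic energy above the reactant at its lowest located minimum at ωB97M-V/def2-TZVP//B3LYP-D3(BJ)/def2-SVP in the gas phase that comes to 19.4 kcal/mol. For the whole step it has a reaction energy of -27.5 kcal/mol in electronic energy between the separate, relaxed molecules of the two sides at ωB97M-V/def2-TZVP//B3LYP-D3(BJ)/def2-SVP in the gas phase. Set against B3LYP-D3(BJ)/def2-SVP, ωB97M-V/def2-TZVP//B3LYP-D3(BJ)/def2-SVP raises the barrier, counted from the reactant at its lowest located minimum, by 6.0 kcal/mol, both in electronic energy in the gas phase.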